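How high is the barrier of the step `C[C:1]1=[CH:2][S:5][C@H:7]1C1CC1>>C/[C:1]([CH:2]=[S:5])=[CH:7]\C1CC1`, and what does it say for a next step of its class? A methyl group sits on C1, a single hydrogen on C2, and C7 bears a hydrogen and a cyclopropyl group. The step drawn here, read from left to right, is a four-electron ring opening of a 2H-thiete. The reactant has a four-membered ring of C1, C2, S5 and C7, with the ring double bond between C1 and C2 and with S5 linking C2 to C7. The S5-C7 bond breaks and the ring opens. S5-C2 rises to a double bond, C1-C7 rises to a double bond, and C2-C1 drops to a single bond. The product is an open-chain thioaldehyde in which S5 is a terminal atom on C2, and C7 keeps its hydrogen and cyclopropyl group at the end of the new carbon-carbon double bond. Barriers from the reactant at its lowest located minimum, in electronic energy, in the gas phase, on geometries optimised at B3LYP-D3(BJ)/def2-SVP. +6.1 kcal/mol: by so much this step's barrier moves from B3LYP-D3(BJ)/def2-SVP, 19.5 kcal/mol, to ωB97M-V/def2-TZVP, 25.6 kcal/mol. In its class the 106 steps computed alike have a median move of +6.3 kcal/mol; eight of ten of those steps lie between +5.5 kcal/mol and +7.8 kcal/mol: this step lies inside that span. For a next step of this class computed alike, add the class's median to its barrier at B3LYP-D3(BJ)/def2-SVP and allow 1.5 kcal/mol either way for the barrier at ωB97M-V/def2-TZVP: among the steps counted the allowance covered eight of ten or more. By themselves this step's two barriers differ by 6.1 kcal/mol; the sum with the median is 25.8 kcal/mol, 0.2 kcal/mol the distance left: within the allowance. This step is one of the 106 steps counted.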